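What has to change in the bonds when `O=[C:2]([CH:5]=[N+:9]=[N-:8])[CH2:1]Cc1ccc(Cl)cc1>>[N:8]#[N:9].O=[C:2]=[CH:5][CH2:1]Cc1ccc(Cl)cc1` is read from left to right?

Begin with the bonds that have to be made and broken: C1-C5 forms, C1-C2 breaks and C5-N9 breaks. The step drawn here, read from left to right, is a Wolff rearrangement. The reactant, `[N-:8]=[N+:9]=[CH:5][C:2](=O)[CH2:1]Cc1ccc(Cl)cc1`, is a diazo ketone. C2 is the carbonyl carbon; it carries the oxygen and two carbon neighbours, C1 and C5. C1 is a methylene group, and from it a second methylene group leads to a benzene ring with a chlorine para to the chain. C5 bears one hydrogen and the diazo unit, in which N9 is the central nitrogen, with a formal positive charge, and N8 the terminal one, with a formal negative charge. Read across the arrow, C1 passes from C2 to C5, and N9 and N8 leave as dinitrogen, `[N:8]#[N:9]`, with N9-N8 drawn as a triple bond. The other product is the ketene `O=[C:2]=[CH:5][CH2:1]Cc1ccc(Cl)cc1`: C2-C5 rises to a double bond, C2 has two double bonds, and C5 carries C1 in place of the diazo unit.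

The barriers told here are electronic energies, all at B3LYP-D3(BJ)/def2-SVP; nothing was optimised in a solvent model: the gas-phase geometries are kept, and the energy in such a model is computed on them as they are; every barrier is taken from the reactant at its lowest located minimum. This step's barrier stands at 42.9 kcal/mol in a conductor-like polarizable continuum model of acetonitrile and at 43.6 kcal/mol in the SMD (solvation model based on density) continuum model of acetonitrile: a change of +0.7 kcal/mol. With 110 steps of this class counted, this change of model moves the barrier by +0.6 kcal/mol in the median; +0.3 kcal/mol to +0.8 kcal/mol covers eight of ten steps; this step, itself counted, lies within that span. With a further step of the class in view, the barrier in the SMD model of acetonitrile is estimated as the one in the conductor-like model of acetonitrile plus 0.6 kcal/mol, plus or minus 0.3 kcal/mol, the farthest that the span runs from its median; the margin speaks of the shift alone and leaves open whether either model is right. Carried out on this step, the rule gives 42.9 kcal/mol plus 0.6 kcal/mol, that is 43.5 kcal/mol; the barrier computed in the SMD model of acetonitrile is 43.6 kcal/mol, so that 0.1 kcal/mol lies between the two, inside the margin; the barrier in the conductor-like model of acetonitrile, left as it is, lies 0.7 kcal/mol from the value computed in the SMD model of acetonitrile. On the same geometries the more reliable ωB97M-V/def2-TZVP puts this step's gas-phase barrier 10.5 kcal/mol lower than B3LYP-D3(BJ)/def2-SVP does.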